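I start where the forecaster started. The forecaster pictured one cyclic flow of electrons through a ring of six atoms. I check that against the drawing before I go on.

The reactant is `C/C=[C:3](\[O:7][CH:5]=[CH2:4])[NH2:2]`. N2 carries H2. N2 sits on C3. C3 is joined through O7 to C5, and C5 is double-bonded to the terminal C4. I count the ring: H2, N2, C3, O7, C5, C4. Six atoms. Good.

What has to happen? C4-H2 forms. N2-H2 breaks. C3-O7 breaks. The molecule comes apart into `CC=C=N` and `CC=O`. I commit to that list and move on.

Now the height of the climb, as the forecaster saw it. The forecaster reasoned that the nitrogen-hydrogen bond and the carbon-oxygen single bond would both have to break in one motion. It reasoned that the return would be only an aldehyde carbonyl and a cumulated double bond, and it thought the latter should give little push. The forecaster thought a hydrogen on nitrogen should be given up more easily than one on carbon. It reasoned that the nitrogen lone pair would help to expel the oxygen, so the barrier was expected to sit under that of an all-carbon analogue.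

Then the position of the hydrogen. The forecaster argued that hydrogen transfers in six-membered cyclic arrays should be fairly symmetric. It expected H2 roughly midway, somewhat closer to N2 than to C4. The transition state was expected to be central.

That is the forecast. Now I go through the calculation, one item at a time.

Geometry comes before energy. I take the new bond, and the optimised saddle point has C4-H2 measuring 1.45 Å at the transition state. The forecast of 1.45 Å for C4-H2 is exactly the calculated value and counts as a hit. For scale, I note C4-H2 measuring 1.10 Å at the product end of the path.

Next the bond that gives H2 away. It begins with N2-H2 measuring 1.02 Å at the reactant end of the path, and the saddle point shows N2-H2 measuring 1.27 Å at the transition state. On that distance, the forecast of 1.28 Å for N2-H2 is 0.01 Å longer than the calculated value and counts as a hit.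

The third bond is C3-O7. The computed structures have C3-O7 measuring 1.38 Å at the reactant end of the path and C3-O7 measuring 2.08 Å at the transition state.

What moves at the top? The saddle point has a single imaginary frequency of 1300i cm-1. In that mode, of the stretching of the three forming and breaking bonds in the imaginary mode, C4-H2 makes up 50%. Likewise, of the stretching of the three forming and breaking bonds in the imaginary mode, N2-H2 makes up 49%.

How far has each bond come? I need a convention: the charges are IAO charges and the bond orders are of Wiberg's kind, in the IAO basis, at B3LYP-D3(BJ)/def2-SVP. With that fixed, C4-H2 stands at 41% of its change in bond order at the transition state, and N2-H2 stands at 47% of its change in bond order. For the heavy-atom bond, C3-O7 stands at 72% of its change in bond order. Over the set, the three forming and breaking bonds have made 53% of their change in bond order on average. Where the saddle point lies is now the question. The blind forecast that the transition state would be central holds: the saddle point is central.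

Only the energy is left. I fix the bookkeeping: barriers are counted from the minimum at the reactant end of the path; unless something else is named they are given in electronic energy, in the gas phase, at ωB97M-V/def2-TZVP//B3LYP-D3(BJ)/def2-SVP. The optimisation level itself yields a barrier of 43.0 kcal/mol in electronic energy above the minimum at the reactant end of the path at B3LYP-D3(BJ)/def2-SVP in the gas phase. A second functional returns a barrier of 50.2 kcal/mol in electronic energy above the minimum at the reactant end of the path at M06-2X/def2-TZVP//B3LYP-D3(BJ)/def2-SVP in the gas phase. The reference value is a barrier of 48.4 kcal/mol in electronic energy above the minimum at the reactant end of the path at ωB97M-V/def2-TZVP//B3LYP-D3(BJ)/def2-SVP in the gas phase. The blind forecast of 38.0 kcal/mol for the barrier in electronic energy above the minimum at the reactant end of the path at ωB97M-V/def2-TZVP//B3LYP-D3(BJ)/def2-SVP in the gas phase lies 10.4 kcal/mol under the calculated value.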